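`C[C:2](C)=[S+:1][O-:7].C[C:9]#[C:3]c1cccc(C#N)c1`

Start from the drawing and take nothing else on trust. In the sulfine, C2 carries two methyl groups and is double-bonded to S1; S1 bears a formal positive charge and is joined to O7, which bears a formal negative charge. In the alkyne, the triple bond runs between C9 and C3. C9 carries a methyl group. C3 carries a benzene ring, and that ring has a cyano group in the meta position. Neither alkyne carbon carries a hydrogen, and C2 carries none either. The step as drawn is `C[C:2](C)=[S+:1][O-:7].C[C:9]#[C:3]c1cccc(C#N)c1>>C[C:2]1(C)[S:1][O:7][C:9](C)=[C:3]1c1cccc(C#N)c1`. The step drawn here, read from left to right, is a 1,3-dipolar cycloaddition of a sulfine (a thiocarbonyl oxide) to an alkyne.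

Read the right-hand side atom by atom. Two bonds form, C2-C3 and O7-C9. C2 now holds its two methyl groups, S1 and C3. C2-S1 drops to a single bond. C3-C9, drawn triple on the left, is drawn double on the right, with the methyl group still on C9 and the aryl ring still on C3. S1 is bonded to C2 and O7 on both sides of the arrow, and its formal charge is gone, as is that of O7. The drawn product holds a ring of five atoms, and the cyano group stands outside that ring, drawn alike on both sides.

Energies and distances have to come from the calculation. Two conventions come first. By bond order is meant the Wiberg bond order in the IAO basis. Barriers are counted from the complex of the two partners; unless something else is named they are given in electronic energy, in the gas phase, at B3LYP-D3(BJ)/def2-SVP. The path runs in one stage.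

Where on the path does the transition state lie? The transition state comes at 38% of the stretch of the path in which the bonds change; judged by how far the bond changes have come, the transition state is early.

How high does that point stand? The calculation finds a 23.3 kcal/mol barrier in electronic energy above the complex of the two partners at B3LYP-D3(BJ)/def2-SVP in the gas phase. Beside it stands a 30.6 kcal/mol barrier in electronic energy above the complex of the two partners at ωB97M-V/def2-TZVP//B3LYP-D3(BJ)/def2-SVP in the gas phase.

Now hold the calculation to the drawing: the new bonds are C2-C3 and O7-C9. How long are they beyond the transition state, and what bond orders do they carry? 52% into the stretch of the path in which the bonds change, the electronic energy at B3LYP-D3(BJ)/def2-SVP in the gas phase stands at 19.1 kcal/mol above the complex of the two partners; C2-C3 is 2.24 Å long (bond order 0.46), O7-C9 is 1.78 Å long (0.61).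

And nearer the close of the stretch, how short are C2-C3 and O7-C9? 99% into that stretch the energy stands at -26.0 kcal/mol; C2-C3 is 1.63 Å long (bond order 0.92), O7-C9 is 1.39 Å long (1.02).

A caution: the point at 99% of that stretch is not the path's end: its energy stands 18.9 kcal/mol above the minimum at the product end of the path. The step carries a reaction energy in electronic energy between the minima at the two ends of the path at B3LYP-D3(BJ)/def2-SVP in the gas phase that comes to -44.9 kcal/mol. The def2-SVP basis is too small for the bonds of oxidised sulfur. With the geometries unchanged, a better level, ωB97M-V/def2-TZVP, gives this step a reaction energy of -38.9 kcal/mol.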